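`[Rh+2:1]<-1<-2<-3<-4([O:6]C(=[O:5])C(C)(C)C)(<-[c]5(C)[c]1([c]4([c]3(C)[c-]52C)C)C)<-[n:2]1c(cccc1-c1ccc(c([cH:4]1)OC)OC)-c1nc2c(cccc2)o1`

A: Take the groups beside Rh1 in this step: `[Rh+2:1]<-1<-2<-3<-4([O:6]C(=[O:5])C(C)(C)C)(<-[c]5(C)[c]1([c]4([c]3(C)[c-]52C)C)C)<-[n:2]1c(cccc1-c1ccc(c([cH:4]1)OC)OC)-c1nc2c(cccc2)o1>>[Rh+2:1]<-1<-2<-3<-4<-5(<-[c-]6([c]1(C)[c]4(C)[c]3([c]26C)C)C)([c:4]1c(-c2cccc(-c3oc4ccccc4n3)[n:2]52)ccc(c1OC)OC)<-[O:6]=C(C(C)(C)C)[OH:5]`.

B: The ligands of Rh1 at the start include pentamethylcyclopentadienyl and pivalate, and the pyridine nitrogen N2 sits there as well. Arrows in the drawing mark atoms through which ligands lend electrons to the metal, and neighbouring carbons with arrows are held side-on as one unit.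

A: At the start C4 is within reach of Rh1, a contact that is not drawn. In the drawing Rh1-C4 and H4-O5 form while C4-H4 breaks.

B: The change drawn is a metalation of an aromatic carbon by rhodium, with the proton passed to a bound carboxylate.

A: The pivalate holds Rh1 through O6 alone, with O5 at its far end. The barrier starts from the form with one free carboxylate arm, not from the chelate.

B: A neural network potential named OrbMol v2 yielded both geometries and energies.

A: The whole is a singly charged cation, taken without a counterion. Tell the forecast now, before any result.

B: The forecaster saw the structures, the kind of step and a remark on the starting form, and no number. It read the start as a pre-organised cation with a side-on contact between the arene and the metal, which left little of the cost of approach to pay. It took O5 for a strong internal base and pictured a concerted transfer through a six-membered ring, with Rh1-C4 largely formed while H4 was in flight. The cationic metal acidified that hydrogen and the neighbouring methoxy group enriched C4, it reasoned, but C4 lay crowded between the pyridyl-bearing carbon and the methoxy carbon, against the bulky ring on rhodium, and that offset part of the gain. It settled on a modest barrier, allowing for some twist to bring the aryl into the chelate plane. For the overall energy it weighed the lost anionic oxygen donor against the chelate and the strong metal-aryl bond, and judged the outcome about level, slightly downhill. At the saddle it placed Rh1-C4 only slightly beyond its final value and C4-H4 substantially stretched.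

A: OrbMol v2 imitates ωB97M-V/def2-TZVPD, and a small network trained at this level on like steps corrected the electronic energies.

B: Here come the energies.

A: Values are gas-phase electronic energy, measured from the starting minimum. The step meets a 4.9 kcal/mol barrier. One starting conformer stands behind the barrier.

B: The second minimum sits 13.5 kcal/mol below the first, leaving 18.4 kcal/mol for the reverse step. The electronic energies hold no zero-point energy, and a hydrogen moves in this step.

A: The forecast of 12.0 kcal/mol for the barrier came out 7.1 kcal/mol too high, and the guess of -2.0 kcal/mol for end minus start was 11.5 kcal/mol too high.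

B: Now the geometry. Rh1-C4 goes from 2.59 Å at the outset to 2.21 Å at the top and to 2.03 Å at the finish. At the outset C4-H4 is 1.09 Å, at the top 1.29 Å, and H4-O5 runs from 1.35 Å at the top to 0.98 Å at the finish.

A: The angle C4-H4-O5 measures 169° at the top, and Rh1-O6 measures 2.10 Å at the top, against 2.04 Å at the outset and 2.17 Å at the finish. Rh1-N2 runs from 2.20 Å through 2.20 Å at the top to 2.17 Å. The angle N2-Rh1-C4 is 76° at the top and 78° at the finish, and the angle O6-Rh1-C4 is 95° at the top.

B: On Rh1-C4 at the transition state the forecaster said 2.22 Å, which is 0.01 Å too long, and the guess for C4-H4 in the transition state, 1.33 Å, proved 0.04 Å too long.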